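`C/C(C(=O)N(C)C)=[C:1]1\[CH2:2][C:6](=O)[O:4]1`

How high is the barrier of this step, and from where is it counted?

Let us go slowly and start with the drawing. The ring has four atoms: C1, C2, C6 and O4. C1 carries an exocyclic double bond to a carbon bearing a methyl group and a dimethylamide group. C2 is a methylene, C6 bears a carbonyl oxygen, and O4 joins C6 to C1. The reaction as drawn is `C/C(C(=O)N(C)C)=[C:1]1\[CH2:2][C:6](=O)[O:4]1>>CC(C(=O)N(C)C)=[C:1]=[O:4].O=[C:6]=[CH2:2]`. The bonds C2-C1 and C6-O4 break. The step drawn here, read from left to right, is a [2+2] cycloreversion of a 4-alkylidene beta-lactone to two ketenes.

From the structures alone, two things should matter. The forecaster reasoned that opening the small ring would release energy and would lower both the barrier and the reaction energy. The forecaster argued that the two cumulene products would be high in energy, so the step should be uphill overall. The forecaster expected the amide group to stabilize its ketene through conjugation and to pull the reaction energy down somewhat. Breaking two bonds of a small ring with scant help should make the saddle point hard to reach.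

Before any number, we must fix the terms of the count. Unless something else is named, an energy here is an electronic energy at ωB97M-V/def2-TZVP on geometries from B3LYP-D3(BJ)/def2-SVP in the gas phase, and a barrier is counted from the reactant at its lowest located minimum. The calculation finds a barrier of 49.1 kcal/mol in electronic energy above the reactant at its lowest located minimum at ωB97M-V/def2-TZVP//B3LYP-D3(BJ)/def2-SVP in the gas phase. The blind forecast of 42.0 kcal/mol for the barrier in electronic energy above the reactant at its lowest located minimum at ωB97M-V/def2-TZVP//B3LYP-D3(BJ)/def2-SVP in the gas phase lies 7.1 kcal/mol under the calculated value.

The path has a reactant end of its own, a second place to start the count. From there comes a barrier of 49.1 kcal/mol in electronic energy above the minimum at the reactant end of the path at ωB97M-V/def2-TZVP//B3LYP-D3(BJ)/def2-SVP in the gas phase.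

Next, hold the geometries still and change only the method. Keeping the structures of the saddle point and of the minima on both sides as B3LYP-D3(BJ)/def2-SVP gave them, the barrier in electronic energy above the reactant at its lowest located minimum in the gas phase is 47.5 kcal/mol at B3LYP-D3(BJ)/def2-SVP, 49.1 kcal/mol at B3LYP/6-31G(d), 53.2 kcal/mol at M06-2X/6-31G(d) and 49.1 kcal/mol at ωB97M-V/def2-TZVP. Taking the changes singly, in electronic energy in the gas phase, the change from B3LYP-D3(BJ)/def2-SVP to B3LYP/6-31G(d)//B3LYP-D3(BJ)/def2-SVP raises the barrier, counted from the reactant at its lowest located minimum, by 1.6 kcal/mol. In the same way, in electronic energy in the gas phase, the change from B3LYP-D3(BJ)/def2-SVP to M06-2X/6-31G(d)//B3LYP-D3(BJ)/def2-SVP raises the barrier, counted from the reactant at its lowest located minimum, by 5.7 kcal/mol.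

Last comes the surrounding medium, with two continuum models for each of two solvents. Going from the gas phase to a conductor-like polarizable continuum model of acetonitrile at B3LYP-D3(BJ)/def2-SVP, in electronic energy, lowers the barrier, counted from the reactant at its lowest located minimum, by 5.9 kcal/mol, and going from the gas phase to the SMD (solvation model based on density) continuum model of acetonitrile at B3LYP-D3(BJ)/def2-SVP, in electronic energy, lowers the barrier, counted from the reactant at its lowest located minimum, by 5.3 kcal/mol. Turning to the second solvent, going from the gas phase to a conductor-like polarizable continuum model of toluene at B3LYP-D3(BJ)/def2-SVP, in electronic energy, lowers the barrier, counted from the reactant at its lowest located minimum, by 3.0 kcal/mol, and going from the gas phase to the SMD (solvation model based on density) continuum model of toluene at B3LYP-D3(BJ)/def2-SVP, in electronic energy, lowers the barrier, counted from the reactant at its lowest located minimum, by 1.9 kcal/mol.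

So where does the step lead? The path ends with a reaction energy of 25.2 kcal/mol in electronic energy between the minima at the two ends of the path at ωB97M-V/def2-TZVP//B3LYP-D3(BJ)/def2-SVP in the gas phase. The geometry's own level gives a reaction energy of 23.4 kcal/mol in electronic energy between the minima at the two ends of the path at B3LYP-D3(BJ)/def2-SVP in the gas phase. The separated products give a reaction energy of 27.5 kcal/mol in electronic energy between the separate, relaxed molecules of the two sides at ωB97M-V/def2-TZVP//B3LYP-D3(BJ)/def2-SVP in the gas phase. The blind forecast of 18.0 kcal/mol for the reaction energy in electronic energy between the separate, relaxed molecules of the two sides at ωB97M-V/def2-TZVP//B3LYP-D3(BJ)/def2-SVP in the gas phase lies 9.5 kcal/mol under the calculated value.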